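The forecaster could see the drawn structures, the list of bonds that change, the method and the medium. It could see no energy, no distance and no bond order. What lay before it was `N[CH:2]1[O:7][CH2:4][O:8]1>>N[CH:2]=[O:7].[O:8]=[CH2:4]`: the reactant `N[CH:2]1[O:7][CH2:4][O:8]1`, a ring of two carbons and two oxygens with an amino group on C2, and the two products `N[CH:2]=[O:7]` and `[O:8]=[CH2:4]`.

What must happen can be read off the drawing. C2-O8 breaks and C4-O7 breaks. C2-O7 rises to a double bond and C4-O8 rises to a double bond. The ring is opened across, and each fragment keeps one carbon and one oxygen.

How did the forecaster get from there to the two distances? The forecaster reasoned that the nitrogen lone pair could feed electron density into C2 while C2-O8 stretches. It reasoned that C2 would then take on positive character and that O8 would carry negative character toward C4. C4 has only hydrogens beside its two oxygens, and the forecaster argued that C4-O7 would therefore lag. At the saddle point it expected C2-O8 to be well extended, and it expected C4-O7 to be still close to a stretched single bond.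

How did it get to the height of the barrier and the place of the saddle point? The forecaster thought that the reaction would be strongly downhill, since two carbonyl groups appear and the small ring is opened. It reasoned that the amino group would make the stretching of C2-O8 easy, so that the barrier should be moderate. From the same two arguments the forecaster concluded that the transition state would come early, with the carbonyl character of the products expected to be only partly developed.

Now to the calculation, beginning with the geometry. The reacting atoms form a ring of four atoms at the saddle point, and the path runs in one stage.

How long is the bond at the amino-bearing carbon? The optimised reactant has a C2-O8 distance of 1.45 Å at the reactant end of the path, and the saddle point has a C2-O8 distance of 2.02 Å at the transition state. The forecast of 2.15 Å for C2-O8 was 0.13 Å too long, which counts as a hit.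

How long is the bond at the methylene carbon? Here the starting value is a C4-O7 distance of 1.42 Å at the reactant end of the path, and the calculation finds a C4-O7 distance of 1.63 Å at the transition state. For this second distance, the forecast of 1.75 Å for C4-O7 was 0.12 Å too long, which counts as a hit.

How high is the saddle point? A convention comes before any energy: barriers are counted from the minimum at the reactant end of the path; unless something else is named they are given in electronic energy, in the gas phase, at ωB97M-V/def2-TZVP//B3LYP-D3(BJ)/def2-SVP. The same geometries were evaluated with three functionals. The optimisation level itself gives a 22.0 kcal/mol barrier in electronic energy above the minimum at the reactant end of the path at B3LYP-D3(BJ)/def2-SVP in the gas phase. A second functional yields a 26.0 kcal/mol barrier in electronic energy above the minimum at the reactant end of the path at M06-2X/def2-TZVP//B3LYP-D3(BJ)/def2-SVP in the gas phase. The reference value is a 23.7 kcal/mol barrier in electronic energy above the minimum at the reactant end of the path at ωB97M-V/def2-TZVP//B3LYP-D3(BJ)/def2-SVP in the gas phase. On the height, the blind forecast of 27.0 kcal/mol for the barrier in electronic energy above the minimum at the reactant end of the path at ωB97M-V/def2-TZVP//B3LYP-D3(BJ)/def2-SVP in the gas phase was 3.3 kcal/mol too high.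

Where does the path end? The two carbonyl products lie at a -14.1 kcal/mol reaction energy in electronic energy between the minima at the two ends of the path at ωB97M-V/def2-TZVP//B3LYP-D3(BJ)/def2-SVP in the gas phase.

How far have the bonds come at the saddle point? A word on the quantities is needed: the charges are IAO charges and the bond orders are of Wiberg's kind, in the IAO basis, at B3LYP-D3(BJ)/def2-SVP. The analysis shows a bond order of 0.28 for C2-O8 at the transition state and a bond order of 0.63 for C4-O7. The other two ring bonds show a bond order of 1.22 for C2-O7 and a bond order of 1.28 for C4-O8. Counted as progress, C2-O8 has made 68% of its change in bond order, while C4-O7 has made 37% of its change in bond order. As a mean, the two breaking bonds have made 53% of their change in bond order on average. Concerning the place of the saddle point on the path, the blind forecast that the transition state would be early does not hold: the transition state is central.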